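`CC(C)/[CH:8]=[S+:2]/[O-:5].C/[CH:7]=[CH:6]/C`

On C8 of the partner `CC(C)/[CH:8]=[S+:2]/[O-:5]` sits an isopropyl group, with S2 joined to C8 and O5 joined to S2. In the methyl member this partner meets `C/[CH:7]=[CH:6]/C`, where C6 and C7 each carry a methyl group. In the formyl member it meets `C/[CH:6]=[CH:7]/C=O`, where C6 again carries a methyl group and C7 carries a formyl group. The methyl member, as drawn, is `CC(C)/[CH:8]=[S+:2]/[O-:5].C/[CH:7]=[CH:6]/C>>CC(C)[C@@H:8]1[S:2][O:5][C@@H:6](C)[C@@H:7]1C`. In both members C8-C7 forms and O5-C6 forms. Each product holds a ring of five atoms. The one change stands on C7, an atom that gains a bond.

What should the formyl group do to the barrier? The forecaster reasoned that the formyl group would pull electron density out of the double bond and would lower its empty orbital. A filled orbital of the dipole should then find a good partner in that empty orbital. The forecaster judged that the bond from C8 to the formyl-bearing carbon would have a less than ideal polarity, yet that the gain would remain real. The methyl group was thought to raise the filled orbital of the alkene and to bring no electronic gain. The forecaster expected the formyl member to have the lower barrier, and it guessed a definite gap between the two.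

Barriers are counted from the separated molecules; unless something else is named they are given in electronic energy, in the gas phase, at ωB97M-V/def2-TZVP//B3LYP-D3(BJ)/def2-SVP. The blind forecast that the formyl member would have the lower barrier holds: the barrier in electronic energy above the separated molecules at ωB97M-V/def2-TZVP//B3LYP-D3(BJ)/def2-SVP in the gas phase for the formyl member, 15.2 kcal/mol, is lower than that for the methyl member, 19.7 kcal/mol. Set side by side, the barrier in electronic energy above the separated molecules at ωB97M-V/def2-TZVP//B3LYP-D3(BJ)/def2-SVP in the gas phase of the formyl member lies 4.5 kcal/mol below that of the methyl member. The blind forecast of 4.0 kcal/mol for the gap by which the formyl member would lie below the other, both barriers taken in electronic energy above the separated molecules at ωB97M-V/def2-TZVP//B3LYP-D3(BJ)/def2-SVP in the gas phase, came out 0.5 kcal/mol too small, which counts as a hit.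

Where does each member end up once the ring has closed? The reaction energy in electronic energy between the separate, relaxed molecules of the two sides at ωB97M-V/def2-TZVP//B3LYP-D3(BJ)/def2-SVP in the gas phase for the formyl member, -31.0 kcal/mol, is higher than that for the methyl member, -35.7 kcal/mol.

What do the two transition states look like? The reacting atoms form a ring of five atoms in both members, and the transition state of the formyl member is endo and s-trans. The bond orders are of Wiberg's kind, in the IAO basis and the charges are IAO charges, at B3LYP-D3(BJ)/def2-SVP. The transition state is early in both members. As for the two forming bonds, the two members are about the same in the mean share of their change in bond order that the two forming bonds have made and the synchronicity, all at the transition state.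

Where, then, do the members part? The atom to look at now is C7, the carrier of the changed group. The charge on C7 at the transition state of the methyl member, -0.15 e, is more positive than that at the transition state of the formyl member, -0.24 e. On C8, the atom that bonds to C7, the charge on C8 at the transition state of the methyl member, -0.27 e, is more negative than that at the transition state of the formyl member, -0.23 e.

The other new bond is O5-C6. At its carbon end, the charge on C6 at the transition state of the formyl member, 0.02 e, is more positive than that at the transition state of the methyl member, -0.03 e. At its oxygen end, the charge on O5 at the transition state of the methyl member, -0.73 e, is more negative than that at the transition state of the formyl member, -0.67 e.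

Does the charge on O5 at the transition state go along with the barrier in this pair?

In this pair the lower barrier in electronic energy above the separated molecules at ωB97M-V/def2-TZVP//B3LYP-D3(BJ)/def2-SVP in the gas phase goes with the less negative charge on O5 at the transition state.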